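`C=C[N:9]=[N+:7]=[N-:2].Fc1ccccc1[C:5]#[CH:4]>>C=C[n:9]1[n:7][n:2][cH:4][c:5]1-c1ccccc1F`

`C[N:9]=[N+:7]=[N-:2].Fc1ccccc1[C:5]#[CH:4]>>C[n:9]1[n:7][n:2][cH:4][c:5]1-c1ccccc1F`

The pair shown is made of two reactions of a single class: from left to right as drawn, a 1,3-dipolar cycloaddition of an azide to an alkyne each time.

The single change between the two structures is the group on N9: a vinyl group in the vinyl member, a methyl group in the methyl member. On the left-hand side of each reaction stand two separate molecules. One is the azide, a chain of three nitrogens, N9, N7 and N2, with a formal positive charge on N7 and a formal negative charge on N2. The other is the alkyne, whose triple bond C5-C4 has a hydrogen on C4 and an ortho-fluorophenyl ring on C5. On the right-hand side of each reaction stands one molecule, a triazole: a ring of five atoms running N9, N7, N2, C4, C5 and back to N9, with neither formal charge left. Two bonds are new in both members, N9-C5 and N2-C4. The triple bond between C5 and C4 is gone, and those two carbons are now neighbours in the ring. N9-N7 and N7-N2, both drawn double in the azide, are now ring bonds. The varied group sits directly on N9, one of the atoms whose bonds change, on both sides. On the left-hand side it is at the end of the nitrogen chain; on the right-hand side it is on the ring nitrogen that carries the new bond to C5, the carbon with the fluorophenyl ring.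

What is compared throughout is the electronic reaction energy at B3LYP-D3(BJ)/def2-SVP; a reaction energy is, for both members, the difference between the separate, relaxed molecules of the two sides, left-hand side subtracted from right-hand side; reaction energies are ranked with their signs, the more negative being the lower, and not ranked at 1.0 kcal/mol or less apart; structures are not part of the comparison: reactants and products are the gas-phase ones in both media.

In the gas phase, -70.6 kcal/mol is computed as the reaction energy of the vinyl member, -75.2 kcal/mol as that of the methyl member; the difference comes to 4.6 kcal/mol, and the lower value belongs to the methyl member.

In a conductor-like polarizable continuum model of acetonitrile the vinyl member shows a reaction energy of -72.0 kcal/mol, the methyl member one of -76.3 kcal/mol, so that the methyl member lies 4.3 kcal/mol lower.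

On paper, the methyl member's reaction forwards and the vinyl member's backwards add up to an exchange, whose energy is the methyl member's reaction energy less the vinyl member's.

From the gas phase to the conductor-like model of acetonitrile, -1.4 kcal/mol is the shift of the vinyl member's reaction energy and -1.1 kcal/mol that of the methyl member's: the difference goes from -4.6 kcal/mol to -4.3 kcal/mol, a change of 0.3 kcal/mol.

From 327 reactions of this class 420 pairs were formed and counted: the median sizes are 1.2 kcal/mol for the shift of a reaction energy and 0.4 kcal/mol for the change of a difference; in eight pairs out of ten the change stays at 1.0 kcal/mol or less; a lower member can be named in the gas phase in 264 pairs: in the conductor-like model of acetonitrile the same member is lower in 215, the other in 1, and the call is too close in 48; this pair is part of that count.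

If the pair is a new one of this class, the difference in the gas phase serves as the estimate in the conductor-like model of acetonitrile, to within 1.0 kcal/mol eight times out of ten; in 215 of the 264 ranked pairs the lower member stays the same; for a single reaction energy the median shift is 1.2 kcal/mol, two times the difference's 0.4 kcal/mol or more; the 1.0 kcal/mol reflects how the differences scatter, not how accurate the continuum model is.

For this pair the rule is off by 0.3 kcal/mol, a miss within the 1.0 kcal/mol that covers eight pairs in ten; the methyl member stays the lower member, in the gas phase and in the conductor-like model of acetonitrile.

How often such an estimate holds was counted on some computed cases of the class; for further cases it may hold less often.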